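The ring of `O=c1o[cH:6][cH:3][c:8](C(F)(F)F)[cH:1]1` holds six atoms. C6 stands next to the ring oxygen, and C1 stands next to the carbonyl carbon. The trifluoromethyl group sits on C8, which is bonded to both C1 and C3. In `CO[C:2]#[CH:5]` the methoxy group sits on C2, and C5 carries a hydrogen. The step as drawn is `O=c1o[cH:6][cH:3][c:8](C(F)(F)F)[cH:1]1.CO[C:2]#[CH:5]>>CO[C:2]1=[CH:5][C@@H:6]2OC(=O)[C@H:1]1[C:8](C(F)(F)F)=[CH:3]2`.

The step drawn here, read from left to right, is a Diels-Alder reaction of a 2-pyrone with an alkyne.

Two bonds form, C1-C2 and C6-C5, and each joins a ring carbon to an alkyne carbon. In the drawn product C2-C5 and C8-C3 are double bonds.

The forecaster reasoned that the carbonyl and the trifluoromethyl group would make the ring the electron-poor partner, while the methoxy group would make the alkyne the electron-rich one. It reasoned that C5 would carry the nucleophilic charge and that C6 would be the most electrophilic end of the diene. C5 should therefore reach C6 first, and C1-C2 should close behind it. The forecaster expected a path in one stage with no intermediate, since the bonding should stay pericyclic. It argued that the trifluoromethyl group would bring the barrier down and that bending the alkyne would raise it. The forecaster judged that a reluctant alkyne and an exothermic closure would put the transition state in a central position.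

Now the path, from the reactant end onward. Throughout, energies are given in electronic energy at B3LYP-D3(BJ)/def2-SVP in the gas phase, unless something else is named, and a barrier is counted from the complex of the two partners. The charges are IAO charges and the bond orders are of Wiberg's kind, in the IAO basis.

Where do C1 and C2, and C6 and C5, stand at a point close to the start of the stretch? 2% into the stretch of the path in which the bonds change, the electronic energy at B3LYP-D3(BJ)/def2-SVP in the gas phase stands at 15.2 kcal/mol above the complex of the two partners; C1-C2 is 2.63 Å long (bond order 0.05), C6-C5 is 2.59 Å long (0.06).

Where does the transition state lie? The transition state lies at 36% of the stretch of the path in which the bonds change. The bonds to look at there are again C1-C2 and C6-C5. 36% into the stretch of the path in which the bonds change, the electronic energy at B3LYP-D3(BJ)/def2-SVP in the gas phase stands at 24.6 kcal/mol above the complex of the two partners; C1-C2 is 2.29 Å long (bond order 0.27), C6-C5 is 2.23 Å long (0.32). On the position of this point, the blind forecast that the transition state would be central does not hold: judged by how far the bond changes have come at the transition state, 30% on average (under 40% early, over 60% late), the transition state is early; the per cent of the stretch says where it lies on the way, which is another measure.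

How far has each new bond come at the transition state? C6-C5 and C1-C2 are about equally far along at the transition state. At which point of the stretch does each bond reach its halfway mark? C6-C5 is half changed at 48% of the stretch of the path in which the bonds change, and C1-C2 is half changed at 52% of that stretch. As to the sequence, the blind forecast that C6-C5 would change before C1-C2 along the path stays open: the calculation does not settle it. The forecast that the path would run in one stage holds: along the path the bonds change in one stage.

How high is the climb? The calculation arrives at a barrier in electronic energy above the complex of the two partners at ωB97M-V/def2-TZVP//B3LYP-D3(BJ)/def2-SVP in the gas phase that comes to 26.9 kcal/mol. Beside it stands a barrier in electronic energy above the complex of the two partners at B3LYP-D3(BJ)/def2-SVP in the gas phase that comes to 24.6 kcal/mol. The blind forecast of 21.0 kcal/mol for the barrier in electronic energy above the complex of the two partners at B3LYP-D3(BJ)/def2-SVP in the gas phase lies 3.6 kcal/mol under the calculated value.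

The point at 36% of the stretch of the path in which the bonds change is not the path's end: its energy stands 66.9 kcal/mol above the minimum at the product end of the path. The step as a whole has a reaction energy of -42.3 kcal/mol in electronic energy between the minima at the two ends of the path at B3LYP-D3(BJ)/def2-SVP in the gas phase.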